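`O=S(=O)(c1ccccc1)[CH:8]=[N+:7]=[N-:2].CS[C:6]#[CH:1]`

Let us begin with the ring of five reacting atoms at the saddle point: C8, N7, N2, C6 and C1, in this step: `O=S(=O)(c1ccccc1)[CH:8]=[N+:7]=[N-:2].CS[C:6]#[CH:1]>>CS[C:6]1=[CH:1][C@@H:8](S(=O)(=O)c2ccccc2)[N:7]=[N:2]1`.

The step drawn here, read from left to right, is a 1,3-dipolar cycloaddition of a diazo compound to an alkyne.

What are the two molecules on the left? The diazo compound is `[N-:2]=[N+:7]=[CH:8]S(=O)(=O)c1ccccc1`. You can read its three reacting atoms as a chain, C8, N7, N2. C8 is double-bonded to N7, and N7 is double-bonded to N2. N7 bears the formal positive charge, and N2, at the end of the chain, bears the formal negative charge. C8 holds one hydrogen and a phenylsulfonyl group, joined through sulfur, and that sulfur also bears two oxygens and the phenyl ring.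

The alkyne is `[CH:1]#[C:6]SC`. Its two reacting atoms are C6 and C1, joined by a triple bond. C6 bears a methylthio group, with the sulfur bound directly to C6, and C1 bears one hydrogen.

What happens between these two molecules? Two bonds form. C8 meets C1, and C8-C1 is a new bond. N2 meets C6, and N2-C6 is a new bond. Meanwhile C8-N7 drops to a single bond, and C1-C6 drops to a double bond. The two nitrogen atoms are drawn doubly bonded on both sides of the arrow. Does anything leave? No: every atom of the two molecules stands in the product, `CSC1=C[C@@H](S(=O)(=O)c2ccccc2)N=N1`.

Now read that product around its ring of five atoms: C6, C1, C8, N7, N2 and back to C6. What stands on each atom? C6 keeps the methylthio group and is double-bonded to C1, which keeps its hydrogen. N2 is joined to C6, and N7 is joined to C8. C8 now holds four different neighbours: its hydrogen, the sulfur of the phenylsulfonyl group, N7 and C1. It is drawn as a stereocentre. You can see, then, that the carbon bearing the phenylsulfonyl group ends up bonded to the alkyne carbon bearing hydrogen, and the alkyne carbon bearing the methylthio group ends up bonded to the end nitrogen.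

Counted from the complex of the two partners, the energies are electronic, at B3LYP-D3(BJ)/def2-SVP in the gas phase; how far a bond has come is measured by the share made of its change in Wiberg bond order from end to end of the path.

This step's barrier is 15.2 kcal/mol and its reaction energy -52.1 kcal/mol.

The saddle point has C8-C1 at 2.18 Å (bond order 0.32) and N2-C6 at 2.46 Å (bond order 0.21).

25%: so far, on the mean, the two forming bonds have come at the saddle point; over 233 steps of the class, computed alike, the median is 27%, and the middle eight tenths run from 23% to 30%: this step lies inside that span.

Halved at the median of their reaction energies, -44.0 kcal/mol, these steps show a median of 25% at the saddle points of the more downhill half and of 28% in the other half: in this class the bonds have come less far at the saddle points of the more downhill steps; this step is of the more downhill half.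

Three classes, computed alike and ordered by their median reaction energies, each with that median and, behind it, the median of how far the bonds have come at its saddle points: this step's own class, 233 steps: -44.0 kcal/mol, 27%; 195 steps of the kind a rearrangement of an isocyanide to a nitrile: -19.3 kcal/mol, 61%; 284 steps of the kind a four-electron ring opening of a 1-azetine: -6.2 kcal/mol, 46%.

In this step's class the bonds have come within 4 points of the class's median in eight of ten or more of the steps: so much to allow for on a next step of the class; less far the more downhill that next step is.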